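The bonds to be made and broken are read from `ClC=[C:4]=[O:6].O=[C:3]=[CH:7]F>>O=[C:3]1[O:6]/[C:4](=C\Cl)[C@@H:7]1F`: C7-C4 and C3-O6 form, C7-C3 and C4-O6 each drop to a single bond, and no bond breaks outright.

The step drawn here, read from left to right, is a [2+2] cycloaddition of two ketenes to a 4-alkylidene beta-lactone (the diketene type).

The left-hand molecule is chloroketene. Its chain of two double bonds runs from the oxygen O6 through the central carbon C4 to an unlabelled terminal carbon, which bears one chlorine and one hydrogen. The right-hand molecule is fluoroketene. Its chain runs from an unlabelled oxygen through the central carbon C3 to the terminal carbon C7, which bears one fluorine and one hydrogen.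

Each molecule offers one of its two double bonds to the reaction. In chloroketene this is the carbon-oxygen bond C4-O6, and the double bond from C4 to the chlorine-bearing carbon stays in place. In fluoroketene it is the carbon-carbon bond C7-C3, and the carbonyl bond at C3 stays in place. The new bond C7-C4 joins the terminal carbon of fluoroketene to the central carbon of chloroketene. The new bond C3-O6 joins the central carbon of fluoroketene to the oxygen of chloroketene.

What is new in the product is a four-membered ring of C3, O6, C4 and C7. C3 now carries its carbonyl oxygen and is linked to O6 as an ester. C4 carries an exocyclic double bond to the chlorine-bearing carbon, with the chlorine drawn cis to O6. C7 carries fluorine and hydrogen and is drawn as a stereocentre.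

Both barriers count from the separated molecules, at B3LYP-D3(BJ)/def2-SVP, with geometries and harmonic frequencies of that level, as ideal gases at 298.15 K and 1 atm each; in this class two molecules meet at the saddle point. A Gibbs free energy of activation adds to the electronic barrier the changes in zero-point energy, thermal enthalpy and, times minus the temperature, entropy. A correction of +12.9 kcal/mol leads from 7.5 kcal/mol in electronic energy to 20.4 kcal/mol in free energy. Two molecules become one unit at the saddle point, so free motion turns into vibration: the entropy term alone comes to +12.2 kcal/mol. 272 reactions of the class are counted: their median correction is +14.0 kcal/mol, and four of five run from +13.1 kcal/mol to +14.9 kcal/mol; here it lies under that range. Adding 14.0 kcal/mol to the electronic barrier of each of these reactions gave the one in free energy to within 0.9 kcal/mol in at least four cases in five: the margin to keep. 7.5 kcal/mol plus 14.0 kcal/mol makes 21.5 kcal/mol; computed: 20.4 kcal/mol; the gap, 1.1 kcal/mol, lies outside the margin.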